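Notes to self on the pair `[H]/N=[C:1](\[N:7]=[CH:3]/C)[N:5](C)N>>[H]/N=[C:1]1\[N-:7][C@@H:3](C)[N@@+:5]1(C)N` and `[H]/N=[C:1](\[N:7]=[CH:3]/C)[N:5](C)C>>[H]/N=[C:1]1\[N-:7][C@H:3](C)[N+:5]1(C)C`. Start with what the drawings show. N5 is bonded to C1, C1 is bonded to N7, and N7 is double-bonded to C3, which carries a methyl group and a hydrogen. C1 also carries an exocyclic imine group that takes no part as drawn. In both members N5-C3 forms, and that closes a ring of four atoms: N5, C1, N7 and C3. As drawn, C3-N7 drops to a single bond, N7 ends with a formal negative charge and N5 with a formal positive one.

The one change sits directly on N5, an atom that gains a bond. N5 keeps one methyl group throughout. Its other substituent is an amino group in `[H]/N=C(\N=C/C)N(C)N` and a second methyl group in `[H]/N=C(\N=C/C)N(C)C`.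

The forecaster reasoned that positive charge would build on N5 and negative charge on N7 on the way to the ring. It reasoned that the barrier should depend on how well the groups on N5 support that charge. Two methyl groups were expected to cushion it well. The amino group was expected to pull electron density away and to make the charged nitrogen-nitrogen link uncomfortable. The forecaster thought that any boost to nucleophilicity from the neighbouring lone pair would be outweighed.

Convention for the energies: what follows is electronic energy at ωB97M-V/def2-TZVP on geometries from B3LYP-D3(BJ)/def2-SVP in the gas phase wherever nothing else is named, with each barrier counted from the minimum at the reactant end of the path. On the barriers, the barrier in electronic energy above the minimum at the reactant end of the path at ωB97M-V/def2-TZVP//B3LYP-D3(BJ)/def2-SVP in the gas phase of the amino member and that of the methyl member lie 0.9 kcal/mol apart, which counts as about the same. On the ranking of the two barriers: the blind forecast that the methyl member would have the lower barrier does not hold: the barrier in electronic energy above the minimum at the reactant end of the path at ωB97M-V/def2-TZVP//B3LYP-D3(BJ)/def2-SVP in the gas phase for the methyl member, 43.0 kcal/mol, and that for the amino member, 42.1 kcal/mol, are about the same.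

Now the transition states, starting with the new bond at the substituted nitrogen. The calculation gives N5-C3 at 1.97 Å at the transition state of the amino member, and it gives N5-C3 at 2.00 Å at the transition state of the methyl member. As for the place on the path, the transition state is central in both members. Where does the step end? The calculation finds that the reaction energy in electronic energy between the minima at the two ends of the path at ωB97M-V/def2-TZVP//B3LYP-D3(BJ)/def2-SVP in the gas phase for the methyl member, 27.7 kcal/mol, and that for the amino member, 28.5 kcal/mol, are about the same.

Finally the geometry's own level, one member at a time. For the amino group the calculation gives a 42.6 kcal/mol barrier in electronic energy above the minimum at the reactant end of the path at B3LYP-D3(BJ)/def2-SVP in the gas phase for the amino member. For the second methyl group it gives a 43.8 kcal/mol barrier in electronic energy above the minimum at the reactant end of the path at B3LYP-D3(BJ)/def2-SVP in the gas phase for the methyl member.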